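`Clc1ccc(Cn2cc([CH:4]=[O:2])c3ccccc32)c(Cl)c1.[RuH:6]<-1<-2<-3<-4<-56(<-[cH]7[cH]1[cH]5[cH]4[cH]3[cH]72)<-[NH2:5]CC[N]6S(=O)(c1ccc(cc1)C)=O`

Next to the metal Ru6 sit the hydride H6 and the amine N5-H5, and together they meet an indole aldehyde in this step of a ruthenium hydride complex: `Clc1ccc(Cn2cc([CH:4]=[O:2])c3ccccc32)c(Cl)c1.[RuH:6]<-1<-2<-3<-4<-56(<-[cH]7[cH]1[cH]5[cH]4[cH]3[cH]72)<-[NH2:5]CC[N]6S(=O)(c1ccc(cc1)C)=O>>Clc1ccc(Cn2cc([CH2:4][OH:2])c3ccccc32)c(Cl)c1.[Ru:6]1<-2<-3<-4<-5<-6(<-[cH]7[cH]6[cH]5[cH]2[cH]4[cH]73)[NH:5]CC[N]1S(=O)(c1ccc(cc1)C)=O`. The step is the reduction of a carbonyl group by a ruthenium hydride and the amine bound beside it. In the starting complex Ru6 holds benzene and a tosylated ethylenediamine. Behind both energies and geometries stands OrbMol v2, a neural network potential. By the drawing, C4-H6 and O2-H5 form, and Ru6-H6 and N5-H5 break. The two drawn molecules make up a single complex at the start and at the end. The aromatic ring on C4 faces the ring ligand of Ru6, and the opposite arrangement was not computed.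

The forecaster saw the drawing, the kind of step, the method and a note on the starting form, and no number. The forecaster reasoned that the electron-rich benzene ring and the amide-like sulfonamide nitrogen made H6 readier to leave, although the tosyl group withdrew some density. It expected N5-H5, a moderately acidic donor, to hydrogen-bond to O2 before the step began, which pre-organised a ring of atoms and kept the cost of bringing the partners together out of the counted barrier. It judged the aldehyde a poor electrophile, for the indole nitrogen pushed electrons through the ring into the carbonyl, and it reasoned that losing this conjugation at a tetrahedral C4 meant a higher barrier than for a simple aryl aldehyde and a smaller driving force. It allowed that contact between the aromatic ring on C4 and the benzene ligand offset a little of this penalty at the saddle, though much of that contact perhaps existed already at the outset. It expected hydride transfer to lead proton transfer, on an asynchronous path with a polarised saddle in which O2 developed alkoxide character. It judged the reduction downhill, towards a neutral alcohol and a stabilised, unsaturated amido metal centre, with the lost conjugation and the strong metal-hydride bond limiting the gain. With so reluctant an acceptor, it placed the saddle fairly late, with Ru6-H6 stretched only modestly.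

OrbMol v2 approximates ωB97M-V/def2-TZVPD; a small network taught at that level on like steps corrected the electronic energies. Electronic energies contain no zero-point energy, and a hydrogen moves in this step. The measure is gas-phase electronic energy, from the first minimum. The computation shows a climb of 20.7 kcal/mol to the saddle point. Just one starting conformer and arrangement of the partners was followed. On the barrier the forecaster said 11.0 kcal/mol, which is 9.7 kcal/mol too low. Counted from the start, the final form is 3.2 kcal/mol higher, which leaves a barrier that comes to 17.5 kcal/mol for the way back. The guess for the end minus the start, -5.0 kcal/mol, came out 8.2 kcal/mol too low.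

At the transition state the hydride lies nearer to carbon than to the metal but still bridges both, and the proton is on the move. C4-H6 is 1.22 Å at the top, and Ru6-H6 stands at 1.85 Å at the top. On C4-H6 in the transition structure the forecaster named 1.50 Å, which is 0.28 Å too long. The forecast of 1.74 Å for Ru6-H6 in the transition state proved 0.11 Å too short. At the top O2-H5 measures 1.27 Å, and at the top N5-H5 stands at 1.23 Å. O2-C4 measures 1.33 Å at the top, and Ru6-N5 is 2.08 Å at the top. The angle Ru6-H6-C4 is 146° at the top, and the angle N5-H5-O2 is 165° at the top. No bond lengths are given for the start and the end, as too few were checked. The path runs through to the alcohol, and it is less sure that no ion pair, with the hydride alone moved, lies on the way behind a saddle point of its own. Just this step of the cycle was computed.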